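I start at the reactant end, with two molecules apart and every bond as drawn. The reaction I have to run is `C/[N:7]=[N+:5](\C)[N-:4]C(=O)C(F)(F)F.COC(=O)O[CH:3]=[CH2:1]>>COC(=O)O[C@H:3]1[N:7](C)[N:5](C)[N:4](C(=O)C(F)(F)F)[CH2:1]1`. As drawn, from left to right, this step is a 1,3-dipolar cycloaddition of an azimine to an alkene.

I begin with the nitrogen chain: `C/[N:7]=[N+:5](\C)[N-:4]C(=O)C(F)(F)F`. Three nitrogens in a row. N7 carries a methyl group and a double bond to N5. N5 carries the second methyl group and the formal positive charge. N4 carries the formal negative charge and the trifluoroacetyl group. That group has a carbonyl carbon bonded straight to N4 and three fluorines on the next carbon.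

Now the alkene: `COC(=O)O[CH:3]=[CH2:1]`. C3 carries one hydrogen and the oxygen of the methyl carbonate. C1 is the methylene end, with two hydrogens. C3 and C1 share the double bond.

Now I match ends to ends. The drawn product is `COC(=O)O[C@H:3]1[N:7](C)[N:5](C)[N:4](C(=O)C(F)(F)F)[CH2:1]1`. N7 is bonded to C3 there, and N4 to C1. So two bonds form: N7-C3 and N4-C1. N7-N5 drops to a single bond. C3-C1 drops to a single bond. The formal charges on N5 and N4 are gone. The drawn product holds a five-membered ring of three nitrogens and two carbons. The methyl groups stay on N7 and N5, the trifluoroacetyl group stays on N4, and the carbonate oxygen stays on C3.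

I have the bonds. Now I walk the path, and I fix the terms for it. The level is B3LYP-D3(BJ)/def2-SVP in the gas phase and the energies are given in electronic energy, unless something else is named; a barrier is counted from the complex of the two partners. Bond orders are Wiberg bond orders in the IAO basis.

I watch N7 against C3 and N4 against C1. In the calculation, at 25% of the stretch of the path in which the bonds change the electronic energy at B3LYP-D3(BJ)/def2-SVP in the gas phase is 9.2 kcal/mol above the complex of the two partners, with N7-C3 at 2.34 Å (bond order 0.16), N4-C1 at 2.37 Å (0.15).

Where does the transition state lie? The transition state lies at 49% of the stretch of the path in which the bonds change.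

How high is that barrier? The calculation finds a 13.3 kcal/mol barrier in electronic energy above the complex of the two partners at B3LYP-D3(BJ)/def2-SVP in the gas phase. Beside it stands a 17.4 kcal/mol barrier in electronic energy above the complex of the two partners at ωB97M-V/def2-TZVP//B3LYP-D3(BJ)/def2-SVP in the gas phase. The path runs in one stage.

Then I look at N7-C3 and N4-C1 once more. On the computed path, at 99% of the stretch of the path in which the bonds change the electronic energy at B3LYP-D3(BJ)/def2-SVP in the gas phase is 19.6 kcal/mol below the complex of the two partners, with N7-C3 at 1.53 Å (bond order 0.97), N4-C1 at 1.53 Å (0.92).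

The point at 99% of that stretch is not the path's end: its energy stands 18.1 kcal/mol above the minimum at the product end of the path. The calculation gives a reaction energy of -37.7 kcal/mol in electronic energy between the minima at the two ends of the path at B3LYP-D3(BJ)/def2-SVP in the gas phase.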